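The structure is `[c:8]1(ccc[cH:1][c:7]1-[n:11]1[n:6]n[n:2][c:3]1-[c:9]1[cH:10]cc(cc1)OS(c1ccc(C)cc1)(=O)=O)[C:5](O)=O`. The walk begins at the methyl group, which sits on a benzene ring. Opposite the methyl group, that ring carries a sulfonyl group, whose sulfur holds doubly bonded oxygens and an ester oxygen leading to a second benzene ring. Across this second ring from the ester oxygen lies C9, with C10 beside it carrying a hydrogen. The bond C9-C3 then leads into a tetrazole ring, an aromatic ring whose only carbon is C3. Around that ring the atoms run C3, N2, an unlabelled nitrogen, N6 and N11, and N11 bonds back to C3. N11 also carries the last ring, a benzene ring entered at C7 that holds a carboxylic acid group. The bond N11-C7 is the axis of the motion, and the tetrazole ring and the acid-bearing ring turn against each other about it. No bond forms or breaks: this is a biaryl-type turn through the plane. Next to the axis, C3 bears an aryl ring, N6 is bare, C8 bears an acyl carbon and C1 bears a hydrogen. The neural network potential OrbMol v2 gave both energies and geometries.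

The drawing leaves several matters open. How far apart do the two ring planes stand at the outset, at the top and at the finish? Which atoms meet as the rings pass through a common plane, and how near do they come? Does the bond N11-C7 change in length along the way? Do the neighbouring groups turn too? How much energy does the passage demand, and does the finish lie level with the outset?

The shape comes first. At the outset the angle between the two ring planes is about 65°, at the top 1°, at the finish about 70°. In the flat form C3 lines up with C1, and N6 with C8. Each edge of the passage has its own contact. On the edge where C3 faces C1, the closest contact at the top is C9···H1 at 2.35 Å. Where N6 passes C8, the nearest approach is N6···C5 at 2.60 Å. The dihedral angle C3-N11-C7-C8 measures 178° at the top. At the top N11-C7 measures 1.43 Å; it is 1.42 Å at the outset and 1.42 Å at the finish. The angle N11-C7-C1 is 118° at the outset, 120° at the top and 119° at the finish. The potential approximates ωB97M-V/def2-TZVPD. Two further parts of the molecule join the motion. The group joined through C9-C3 turns as well. The group joined through C8-C5 turns as well.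

The energies come last. The zero is the starting form, with gas-phase electronic energy. The motion crosses a saddle point 9.3 kcal/mol above the start. The barrier is that of a single initial conformer. The end lies at 0.3 kcal/mol against the start, which counts as level. The passage with C3 facing C8 was not computed.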